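In the diene `[CH2:3]=[CH:1]/[CH:6]=[CH:2]\C` a methyl group sits on the terminal carbon C2, while the other terminus, C3, is an unsubstituted methylene end. In the partner `[CH2:8]=[CH:4]C=O` the aldehyde group is attached to C4, and C8 carries hydrogens alone. As drawn, C3-C4 forms and C2-C8 forms, so a six-membered carbocycle closes in `C[C@@H:2]1[CH:6]=[CH:1][CH2:3][C@@H:4](C=O)[CH2:8]1`. C3-C1, C6-C2 and C4-C8 each drop to a single bond, and C1-C6 rises to a double bond. The methyl-bearing carbon is thus joined to C8, and the aldehyde-bearing carbon to the methylene end of the diene. The saddle point is endo, with the aldehyde s-cis, and its reacting atoms form a ring of six.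

The forecaster reasoned that the aldehyde group should ease the addition compared with a plain alkene. It thought that the methyl group would help slightly as well. Against this, the forecaster argued that a cis methyl on the diene terminus would hamper the approach of the partner. The forecaster judged this orientation of the two substituents to be the electronically poorer one, which should add to the climb. The endo, s-cis arrangement was expected to offset part of these penalties. For the reaction energy, the forecaster expected a strongly negative value, since two pi bonds would be exchanged for two sigma bonds. It reasoned that the cis methyl should take a little of that release away.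

A convention is needed at this point: barriers are counted from the separated molecules; unless something else is named they are given in electronic energy, in the gas phase, at ωB97M-V/def2-TZVP//B3LYP-D3(BJ)/def2-SVP. For this saddle point the calculation gives a barrier of 21.6 kcal/mol in electronic energy above the separated molecules at ωB97M-V/def2-TZVP//B3LYP-D3(BJ)/def2-SVP in the gas phase. On the height of the barrier, the blind forecast of 21.5 kcal/mol for the barrier in electronic energy above the separated molecules at ωB97M-V/def2-TZVP//B3LYP-D3(BJ)/def2-SVP in the gas phase came out 0.1 kcal/mol too low, which counts as a hit. The ring closure comes with a -45.0 kcal/mol reaction energy in electronic energy between the separate, relaxed molecules of the two sides at ωB97M-V/def2-TZVP//B3LYP-D3(BJ)/def2-SVP in the gas phase. The blind forecast of -37.0 kcal/mol for the reaction energy in electronic energy between the separate, relaxed molecules of the two sides at ωB97M-V/def2-TZVP//B3LYP-D3(BJ)/def2-SVP in the gas phase came out 8.0 kcal/mol too high.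

The same saddle point carries other numbers once the level is changed: with the saddle point and the minima on both sides kept as optimised at B3LYP-D3(BJ)/def2-SVP, the barrier in electronic energy above the separated molecules in the gas phase comes to 14.8 kcal/mol at B3LYP-D3(BJ)/def2-SVP, 18.6 kcal/mol at B3LYP-D3(BJ)/def2-TZVP, 13.0 kcal/mol at PBE0-D3(BJ)/def2-SVP, 22.2 kcal/mol at ωB97X-D/def2-TZVP and 21.6 kcal/mol at ωB97M-V/def2-TZVP. Referred to the level of the geometry itself, set against B3LYP-D3(BJ)/def2-SVP, B3LYP-D3(BJ)/def2-TZVP//B3LYP-D3(BJ)/def2-SVP raises the barrier, counted from the separated molecules, by 3.8 kcal/mol, both in electronic energy in the gas phase. A change of functional in the same basis acts as follows: set against B3LYP-D3(BJ)/def2-SVP, PBE0-D3(BJ)/def2-SVP//B3LYP-D3(BJ)/def2-SVP lowers the barrier, counted from the separated molecules, by 1.8 kcal/mol, both in electronic energy in the gas phase. Finally, set against B3LYP-D3(BJ)/def2-SVP, ωB97X-D/def2-TZVP//B3LYP-D3(BJ)/def2-SVP raises the barrier, counted from the separated molecules, by 7.4 kcal/mol, both in electronic energy in the gas phase.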